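Take a look at the step we are working through today: `COC(=O)[N-:4][N+:7](C)=[CH2:8].COC[CH:6]=[CH2:5]>>COC[C@@H:6]1[N:4](C(=O)OC)[N:7](C)[CH2:8][CH2:5]1`. On seeing these structures, the forecaster reasoned that the carbamate group on N4 would pull electron density away from that nitrogen. The step drawn here, read from left to right, is a 1,3-dipolar cycloaddition of an azomethine imine to an alkene. Partner A is `[CH2:8]=[N+:7](C)[N-:4]C(=O)OC`, which bears N4, N7 and C8, and partner B is `[CH2:5]=[CH:6]COC`, which bears C5 and C6.

What can you read straight off the drawing? N4 carries the carbamate and a formal negative charge, N7 carries a methyl group and a formal positive charge, and C8 is the methylene end of the dipole. On the alkene, C5 is the terminal carbon and C6 bears the methoxymethyl group. C8-C5 and N4-C6 are the new bonds, while C8-N7 and C5-C6 each drop to a single bond. The product is a five-membered ring.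

What would someone with only this drawing make of the barrier? The forecaster reasoned that a tempered N4 would make this dipole less reactive than a simple alkyl azomethine imine. The forecaster assumed that the methoxymethyl group would act mostly as a spectator.

And the two forming bonds? The forecaster pictured C5 as the exposed, electron-rich end of the alkene. It pictured C8 as the electrophilic end of the dipole. It expected C8-C5 to be the shorter distance at the transition state. It expected N4-C6 to be the longer one, given a substituted C6 and a stabilised, less eager N4.

Where on the path should the transition state sit? The forecaster judged the reaction strongly exothermic, and it concluded that the transition state would come early, with both new bonds still long.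

Now let us turn to the calculation. One convention comes first: unless something else is named, barriers are counted from the separated molecules and given in electronic energy, in the gas phase, at ωB97M-V/def2-TZVP//B3LYP-D3(BJ)/def2-SVP. How far apart do the two sides lie? Across the whole step the calculation has a reaction energy that comes to -54.4 kcal/mol in electronic energy between the separate, relaxed molecules of the two sides at ωB97M-V/def2-TZVP//B3LYP-D3(BJ)/def2-SVP in the gas phase. Now the climb: the path passes over a barrier that comes to 3.7 kcal/mol in electronic energy above the separated molecules at ωB97M-V/def2-TZVP//B3LYP-D3(BJ)/def2-SVP in the gas phase. The blind forecast of 18.0 kcal/mol for the barrier in electronic energy above the separated molecules at ωB97M-V/def2-TZVP//B3LYP-D3(BJ)/def2-SVP in the gas phase turned out 14.3 kcal/mol too high. The path runs in one stage.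

And the geometry at the saddle point? The optimised endo structure has C8-C5 at 2.21 Å at the transition state. The forecast of 2.20 Å for C8-C5 turned out 0.01 Å too short, which counts as a hit. Turn to the other new bond, which comes with N4-C6 at 2.32 Å. The forecast of 2.45 Å for N4-C6 turned out 0.13 Å too long, which counts as a hit. In the product these bonds stand with C8-C5 at 1.54 Å at the product end of the path and N4-C6 at 1.48 Å.

What about charge? Bond orders are Wiberg bond orders in the IAO basis and charges are IAO charges, at B3LYP-D3(BJ)/def2-SVP. Take N4, which has a charge of -0.38 e on N4 at the reactant end of the path and then a charge of -0.33 e on N4 at the transition state. C8 has a charge of -0.19 e on C8 at the reactant end of the path and then a charge of -0.15 e on C8 at the transition state. On the alkene, C5 has a charge of -0.31 e on C5 at the reactant end of the path and then a charge of -0.33 e on C5 at the transition state. Its neighbour C6 has a charge of -0.12 e on C6 at the reactant end of the path and then a charge of -0.08 e on C6 at the transition state. Between the two molecules, partner A has taken up 0.03 e of charge at the transition state, and partner B has given up 0.03 e of charge at the transition state.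

What about the two bonds drawn double at the start? The saddle point has a bond order of 1.41 for C8-N7 at the transition state and a bond order of 1.58 for C5-C6. The new bonds, meanwhile, show a bond order of 0.36 for C8-C5 and a bond order of 0.25 for N4-C6. How far along the way is that? C8-C5 has covered 36% of the way to its product bond order, and N4-C6 has covered 26% of the way to its product bond order. On average the two forming bonds stand at 31% of their change in bond order. The blind forecast that the transition state would be early holds: this is an early transition state.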